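The ring of atoms in which the bonds change belongs to this reaction: `O=[C:1](O)[CH:3](O)O.O=[C:8]=[CH2:9]>>O=[C:8]([CH2:9][C:1](=O)O)[CH:3](O)O`. A class here gathers steps in which the same bonds change; in this step two carbon-carbon bonds form, a carbon-carbon bond breaks and a carbon-carbon double bond becomes a single bond; its fellow members are steps that start from two molecules, from a public data set, recomputed here. For the class it counts which bonds change and which of them share an atom, nothing else in the molecules; no member has more than 10 non-hydrogen atoms. At the saddle point that ring has four atoms, C1, C3, C8 and C9, two from each molecule. One molecule, `O=[C:1](O)[CH:3](O)O`, is a two-carbon acid. C1 is its acid carbon, with a doubly bonded oxygen and a hydroxyl group, and it is joined to C3, which bears one hydrogen and two hydroxyl groups. The other molecule, `[CH2:9]=[C:8]=O`, is ketene. Its C8 bears a doubly bonded oxygen and is doubly bonded to C9, a methylene end with two hydrogens. C3-C1, the bond that joins the two carbons of the acid, breaks. C3-C8 forms, joining the hydroxyl-bearing carbon to the ketene carbon that holds the oxygen. C9-C1 forms, joining the methylene end to the acid carbon. C9-C8 drops to a single bond. New in the product, `O=[C:1](O)[CH2:9][C:8](=O)[CH:3](O)O`, is a chain that runs from C3 through C8 and C9 to C1. C8 is now a ketone carbon, and C9 is a methylene group with C8 on one side and C1 on the other. B3LYP-D3(BJ)/def2-SVP, gas phase, for energies, geometries and harmonic frequencies alike; in this class two molecules meet at the saddle point, and both barriers count from the separated molecules. A barrier with zero-point energy is the electronic barrier plus the change in the energy that vibrations retain at absolute zero. For this step the calculation gives 68.3 kcal/mol in electronic energy and 68.6 kcal/mol with zero-point energy: its correction is +0.3 kcal/mol. +0.9 kcal/mol is the median correction over 186 of the class's steps, and +0.1 kcal/mol to +1.5 kcal/mol holds four in five of them; the step told here lies inside that range. An estimate for a further step of the class: its electronic barrier and 0.9 kcal/mol on top, give or take 0.8 kcal/mol; at least four counted steps in five bear that out. Here: 68.3 kcal/mol plus 0.9 kcal/mol makes 69.2 kcal/mol, against 68.6 kcal/mol computed: 0.6 kcal/mol apart, inside the margin.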